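Read off the structures as drawn, the first partner `Cl[C:9]#[N+:7][O-:4]` is a chain of three reacting atoms. C9 carries a chlorine atom and is triply bonded to N7; N7 bears a formal positive charge, and the terminal O4 bears a formal negative charge. The second partner `O=C(Oc1ccccc1)[CH:2]=[CH2:1]` offers the alkene C2-C1. C1 is an unsubstituted methylene end, while C2 carries the carbonyl carbon of a phenyl ester. In the product `O=C(Oc1ccccc1)[C@H:2]1[C:9](Cl)=[N:7][O:4][CH2:1]1` these five atoms are joined into one ring. C9-C2 forms, so the chlorine-bearing carbon ends up next to the carbon that holds the ester group. O4-C1 forms, which places the oxygen on the methylene end. Within the partners, C9-N7 drops to a double bond and C2-C1 drops to a single bond. At the transition state the reacting atoms form a ring of five atoms, and the acrylate is s-cis.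

The drawing leaves several things open. How high is the barrier? Where on the path does the transition state lie? How far have the two new bonds come there, and does either of them lead? Does the path pass through one stage or through several?

Two conventions are needed for what follows. On the description of bonding, charges are IAO charges and bond orders are Wiberg bond orders in the IAO basis. On the energies, barriers are counted from the complex of the two partners; unless something else is named they are given in electronic energy, in the gas phase, at B3LYP-D3(BJ)/def2-SVP.

The path is followed here from the reactant end, and the quantities to watch are the separations between C9 and C2 and between O4 and C1. 4% into the stretch of the path in which the bonds change, the electronic energy at B3LYP-D3(BJ)/def2-SVP in the gas phase stands at 5.5 kcal/mol above the complex of the two partners; C9-C2 is 2.67 Å long (bond order 0.05), O4-C1 is 2.55 Å long (0.07).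

The next matter is the top of the profile. The calculation locates it as follows: the transition state lies at 34% of the stretch of the path in which the bonds change. As to its character, judged by how far the bond changes have come, the transition state is early. The climb to this point is a barrier in electronic energy above the complex of the two partners at B3LYP-D3(BJ)/def2-SVP in the gas phase that comes to 9.8 kcal/mol. A single-point evaluation on the same geometry returns a barrier in electronic energy above the complex of the two partners at ωB97M-V/def2-TZVP//B3LYP-D3(BJ)/def2-SVP in the gas phase that comes to 12.6 kcal/mol.

With regard to the two new bonds at the saddle point, O4-C1 and C9-C2 are about equally far along at the transition state. The midpoints of the two changes can be located as well: C9-C2 is half changed at 54% of the stretch of the path in which the bonds change, and O4-C1 is half changed at 54% of that stretch. On the form of the profile as a whole, the path has a single stage.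

What remains is the product side, where the same two separations and the energy relative to the complex are again the things to inspect. 76% into the stretch of the path in which the bonds change, the electronic energy at B3LYP-D3(BJ)/def2-SVP in the gas phase stands at 11.9 kcal/mol below the complex of the two partners; C9-C2 is 1.82 Å long (bond order 0.76), O4-C1 is 1.84 Å long (0.70).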